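How high is the barrier to turning this amide bond? Before any figure, look at the drawing: `O=C(NO)c1cnc(N2CCN([C@H:4](/C=C/c3ccccc3)[C:1](=[O:3])[N:5]3[CH2:2]COC[CH2:6]3)CC2)nc1`. Read it from the hydroxamic acid end. That group sits on a pyrimidine ring, and a piperazine ring hangs from the ring carbon between the two pyrimidine nitrogens. The far nitrogen of the piperazine is bonded to C4, a stereocentre. C4 also bears a styryl arm, an alkene ending in a phenyl ring, and the carbonyl carbon C1. C1 carries O3 and is bonded to N5, the nitrogen of a morpholine ring. What happens here is a turn about the carbon-nitrogen bond of a tertiary amide. Put your finger on C1-N5, the axis of the whole motion. At one end of it sit O3 and C4; at the other sit C2 and C6, the two morpholine carbons bonded to N5. The ring oxygen lies opposite N5, away from the action. The origin of geometries and energies is OrbMol v2, which is a neural network potential. What does the drawing leave open? You cannot tell from it which ring carbon stands beside O3, how N5 behaves on the way, or what happens to the bonds at C1. Which carbon comes first? The side of O3 is held by C2 before the turn and by C6 after the turn. Follow the two torsions through the motion. The torsion O3-C1-N5-C2 passes from about 10° before the turn to 76° at the transition state and to about 165° after the turn. The torsion angle O3-C1-N5-C6 reads -51° at the saddle point, against about 165° before the turn and about 10° after the turn. At the saddle point both groups on N5 lean toward O3, one on each face of the carbonyl plane. And what does N5 do? The total of the bond angles around N5 goes from 356° before the turn to about 340° at the saddle and to 356° after the turn. What about the bonds at C1? C1-N5 goes from 1.37 Å before the turn to 1.43 Å at the saddle point and to 1.37 Å after the turn. C1-O3 is 1.22 Å before the turn, 1.20 Å in the transition structure and 1.22 Å after the turn. Before the turn C1-C4 is 1.54 Å, at the saddle point 1.53 Å, after the turn 1.54 Å. Those are all the shapes you need. The potential was trained to match ωB97M-V with def2-TZVPD. Now return to your opening question. The scale is gas-phase electronic energy, from the starting minimum. The turn costs you a climb of 16.1 kcal/mol to the saddle point. The barrier comes from a single initial conformer. And how do the two ends of the path compare? End minus start is 0.7 kcal/mol, too little to call one the lower. Is this the sole path for the turn? Just one of the two ways over the top was calculated.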